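In `[H]/[N:3]=[CH:5]\C.C=[C:6]=[CH:9][CH2:1]N>>C=[C:6](/[CH:9]=[CH:1]/N)[CH:5](C)[NH2:3]` the bonds to be made are C5-C6 and N3-H1, and the bond to be broken is C1-H1. The class of this step gathers steps that start from two molecules, drawn from a public data set and recomputed at one level, in each of which, as here, a carbon-carbon bond forms, a hydrogen-nitrogen bond forms, a carbon-hydrogen bond breaks, a carbon-carbon single bond becomes a double bond, a carbon-carbon double bond becomes a single bond and a carbon-nitrogen double bond becomes a single bond. The class takes in which changing bonds share an atom and leaves out all else in a structure; in size the members go up to 10 non-hydrogen atoms.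

The imine `[H]/[N:3]=[CH:5]\C` has its double bond between N3 and C5; N3 carries one hydrogen, and C5 carries one hydrogen and a methyl group. The other molecule, `C=[C:6]=[CH:9][CH2:1]N`, is an allene: C6 is its central carbon, double-bonded to C9 and to an unlabelled methylene carbon. C9 carries one hydrogen and a single bond to C1, and C1 carries an amino group, H1 and one further hydrogen. C5-C6 joins the imine carbon to the central allene carbon. C6-C9 drops to a single bond, C9-C1 rises to a double bond and C5-N3 drops to a single bond. At the saddle point N3, C5, C6, C9, C1 and H1 form a ring of six atoms. The product `C=[C:6](/[CH:9]=[CH:1]/N)[CH:5](C)[NH2:3]` is an open-chain diene with two amino groups: C5 now bears a methyl group, a hydrogen and the amino group built on N3, and C1 bears the other amino group at a double bond drawn trans.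

The two barriers are taken from the separated molecules; one level serves throughout, B3LYP-D3(BJ)/def2-SVP, for geometries and harmonic frequencies too; free energies are for ideal gases at 1 atm each, 298.15 K; in this class two molecules meet at the saddle point. A Gibbs free energy of activation adds to the electronic barrier the changes in zero-point energy, thermal enthalpy and, times minus the temperature, entropy. In electronic energy the barrier is 25.3 kcal/mol, in free energy 36.2 kcal/mol: this step's correction comes to +10.9 kcal/mol. By itself the entropy term is +12.9 kcal/mol: two molecules that moved freely are one unit at the saddle point, and that motion is now vibration. +11.7 kcal/mol is the median correction over 34 of the class's steps, and +10.7 kcal/mol to +12.2 kcal/mol holds four in five of them; the step told here lies inside that range. A margin of 1.0 kcal/mol around the electronic barrier plus 11.7 kcal/mol took in at least four in five of these steps: keep it for a further step. Here: 25.3 kcal/mol plus 11.7 kcal/mol makes 37.0 kcal/mol, against 36.2 kcal/mol computed: 0.8 kcal/mol apart, inside the margin. This step's electronic barrier is better taken from ωB97M-V/def2-TZVP, which on the same geometries gives 35.2 kcal/mol.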